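What does it cost an aryl radical to close onto an allyl group held on a neighbouring amide nitrogen? Let us put the reaction on the board: `[CH2:1]=[CH:9]CN(C(c1ccco1)=O)c1nccc(-c2nc3c(o2)cccn3)[c:6]1>>c1(C(N2C[C@H:9]([c:6]3c(-c4nc5c(o4)cccn5)ccnc23)[CH2:1])=O)ccco1`. The drawing shows a five-membered ring closure by an aryl radical onto an allyl group.

We begin with the left side. C6 is the radical carbon of the pyridine ring. One of its ring neighbours bears the amide nitrogen, and the other bears the fused bicyclic heteroaryl group. That nitrogen also carries a carbonyl group bearing a furan ring and the allyl chain, a methylene joined to C9, with C9 doubly bonded to the terminal carbon C1. On the right side, C9-C6 is a new bond and C1-C9 becomes a single bond. Nothing breaks. The unpaired electron sits on C1 in the product. Counting around the new ring in the product gives five members.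

How close do C6 and C9 come at the transition state, and how much has the double bond changed there? The reactant has C1-C9 at 1.32 Å in the path's first minimum. The transition state shows C9-C6 of length 2.40 Å at the saddle point and a C1-C9 distance of 1.34 Å in the transition state. In the product we find C9-C6 at 1.52 Å at the product end of the path and a C1-C9 distance of 1.49 Å at the path's product end.

Now, how high is the climb? We need a convention for the energies: counting starts at the minimum on the reactant side, in gas-phase free energy (298 K, 1 atm, low modes treated after Grimme). The source of both energies and geometries is a neural network potential, OrbMol v2. For this ring closure the calculation returns a barrier of 1.8 kcal/mol. And where does the step leave us in energy? The closure comes with a reaction energy of -37.0 kcal/mol between the path's two minima. The path started from one initial conformer. The potential was fitted to ωB97M-V in def2-TZVPD.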